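`O=[S:4]1(=O)[CH2:6][CH:1]=[CH:3][C@@H:5]1C1CCC1`

Two oxo oxygens sit on S4, a cyclobutyl group and one hydrogen on C5, and two hydrogens on C6, in the reaction as drawn: `O=[S:4]1(=O)[CH2:6][CH:1]=[CH:3][C@@H:5]1C1CCC1>>O=[S:4]=O.C1CC(/[CH:5]=[CH:3]\[CH:1]=[CH2:6])C1`.

As drawn, from left to right, this step is a cheletropic loss of sulfur dioxide from a 3-sulfolene to a diene.

What is the reactant? It is `O=[S:4]1(=O)[CH2:6][CH:1]=[CH:3][C@@H:5]1C1CCC1`, a five-membered ring of one sulfur and four carbons. The ring runs from S4 through C6, C1, C3 and C5 and back to S4. C1 and C3 carry one hydrogen each and share the only double bond of the ring.

What flanks the sulfur? On one side stands C6, a methylene. On the other stands C5, the stereocentre of the molecule as drawn, which holds the cyclobutyl group through a single bond. That group is a second ring, of four carbons, and none of its bonds is on the list of bonds that change.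

Which bonds to sulfur are lost? C6-S4 breaks and C5-S4 breaks, and these are the two links between S4 and carbon. S4 keeps both of its oxygens and becomes `O=S=O`.

What changes among the carbons? C6-C1 rises to a double bond. C3-C5 rises to a double bond. C1-C3 drops to a single bond.

What is new in the product? The five-membered ring is open in `[CH2:6]=[CH:1]/[CH:3]=[CH:5]\C1CCC1`, and two double bonds stand where the reactant had one. C6 is now a terminal methylene. C5 is now an alkene carbon bearing the cyclobutyl group and one hydrogen, its stereocentre is gone, and the C3-C5 double bond is drawn cis.

Both barriers count from the reactant at its lowest located minimum, at B3LYP-D3(BJ)/def2-SVP in the gas phase, with geometries and harmonic frequencies of that level; in this class one molecule passes through the saddle point. Vibrations keep half a quantum each even at absolute zero: the zero-point energy; its change on the way to the saddle point goes into the barrier. 22.9 kcal/mol in electronic energy, 21.0 kcal/mol with zero-point energy: a correction of -1.9 kcal/mol. 488 reactions of the class are counted: their median correction is -2.0 kcal/mol, and four of five run from -2.2 kcal/mol to -1.7 kcal/mol. Taking 2.0 kcal/mol off the electronic barrier of each of these reactions gave the one with zero-point energy to within 0.3 kcal/mol in at least four cases in five: the margin to keep. What the median correction gives here, 20.9 kcal/mol, misses the computed 21.0 kcal/mol by 0.1 kcal/mol: inside the margin. B3LYP-D3(BJ)/def2-SVP puts this step's electronic barrier too low: on the same geometries ωB97M-V/def2-TZVP gives 37.3 kcal/mol.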